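The bonds to be made and broken are those of `CC[N:9]=[N+:8]=[N-:1].C/[CH:5]=[CH:7]/[N+](=O)[O-]>>CC[N:9]1[N:8]=[N:1][C@H:7]([N+](=O)[O-])[C@H:5]1C`.

The step drawn here, read from left to right, is a 1,3-dipolar cycloaddition of an azide to an alkene.

Two bonds form, N9-C5 and N1-C7, and both join atoms that stand in separate molecules on the left-hand side. One of these molecules is ethyl azide, `CC[N:9]=[N+:8]=[N-:1]`, a chain of three nitrogens, N9, N8 and N1, with the ethyl group on N9. As drawn, N8 carries a positive formal charge and N1 a negative one. The other molecule, `C/[CH:5]=[CH:7]/[N+](=O)[O-]`, is a three-carbon alkene with a nitro group at one end: that group sits on C7, a methyl group sits on C5, and the two groups stand trans across the double bond. The new bonds pair the ethyl-bearing N9 with the methyl-bearing C5, and the terminal N1 with the nitro-bearing C7. No connection between two atoms is lost outright on the way to the product. C5-C7 drops to a single bond, and N9-N8 drops to a single bond. The formal charges on N8 and N1 are absent from the product. That product, `CC[N:9]1[N:8]=[N:1][C@H:7]([N+](=O)[O-])[C@H:5]1C`, is one molecule with a five-membered ring of N9, N8, N1, C7 and C5. C7 and C5 are stereocentres in it, each drawn with a defined configuration.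

For both reaction energies the reactant side's energy is taken off the product side's: a difference between the separate, relaxed molecules of the two sides; the geometries, the harmonic frequencies and the energies all come from one level, B3LYP-D3(BJ)/def2-SVP in the gas phase; the class is one in which two molecules become one; free energies are for ideal gases at 298.15 K, each species at 1 atm. The correction of this step is +17.0 kcal/mol: its reaction energy is -26.5 kcal/mol in electronic energy and -9.5 kcal/mol in free energy. The entropy term alone comes to +14.1 kcal/mol: the product is one molecule where two moved and turned freely, and that motion is now vibration; the remaining +2.9 kcal/mol of the correction comes from zero-point energy and thermal enthalpy. For the 22,021 computed steps of whatever class in which two molecules become one, the largest with 28 non-hydrogen atoms, around a median of +18.1 kcal/mol, four in five of the corrections lie from +16.1 kcal/mol to +19.7 kcal/mol; a step of an unknown class can go by this: add 18.1 kcal/mol to its electronic reaction energy, give or take 2.0 kcal/mol. That count is mostly of cycloadditions, though, and a whole class of any kind can lie outside its margin, often at about 15 kcal/mol. In this class by itself 636 steps are counted: a median correction of +17.5 kcal/mol, with four in five from +16.6 kcal/mol to +18.5 kcal/mol; this step's own correction lies inside that range. The reaction energy in free energy of a further step of this class is estimated by its electronic reaction energy plus 17.5 kcal/mol, the margin being 1.0 kcal/mol, as far as that range reaches from the median; the margins told here describe the correction's spread, not the reaction energy's accuracy. The coarser rule, worked on this step, gives -8.4 kcal/mol where the calculation has -9.5 kcal/mol: 1.1 kcal/mol apart, inside the coarser rule's margin of 2.0 kcal/mol. By the class's median, -26.5 kcal/mol plus 17.5 kcal/mol, the estimate for this step is -9.0 kcal/mol: a gap of 0.5 kcal/mol to the computed -9.5 kcal/mol, inside the class's margin of 1.0 kcal/mol; of the two the class's rule lands nearer.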